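`COC(=O)[C:5]#[N+:2][N-:7]C.C1C[C:1](=[O:9])C1`

Start with the ring in which the bonds change: at the saddle point the reacting atoms form a ring of five atoms, C5, N2, N7, C1 and O9, in this reaction: `COC(=O)[C:5]#[N+:2][N-:7]C.C1C[C:1](=[O:9])C1>>COC(=O)[C:5]1=[N:2][N:7](C)[C:1]2(CCC2)[O:9]1`. As drawn, from left to right, this step is a 1,3-dipolar cycloaddition of a nitrile imine to a carbonyl group.

One molecule, `COC(=O)[C:5]#[N+:2][N-:7]C`, is the nitrile imine. Its reacting stretch is the three-atom chain C5, N2, N7. C5 is the carbon end: it has a triple bond to N2 and carries the methyl ester group. N2 is the middle atom, bears the formal plus charge and has no substituent of its own. N7 is the nitrogen end: it bears the formal minus charge and a methyl group. The other molecule, `C1C[C:1](=[O:9])C1`, is cyclobutanone, a four-membered carbon ring with one carbonyl group. C1 is the carbonyl carbon, a ring member with two methylene neighbours. O9 is the carbonyl oxygen, joined to C1 by a double bond and to no other atom. Neither C1 nor O9 has a formal charge as drawn.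

Two bonds form. C5-O9 is a new bond: the carbon end of the chain takes the carbonyl oxygen. N7-C1 is a new bond as well: the nitrogen end takes the carbonyl carbon. The drawn triple bond C5-N2 drops to a double bond, and O9-C1 drops to a single bond.

What is new in `COC(=O)[C:5]1=[N:2][N:7](C)[C:1]2(CCC2)[O:9]1` is a five-membered ring of one oxygen, two nitrogens and two carbons, neutral as drawn. C1 is now a spiro centre shared with the four-membered ring and bears O9 and N7. C5 bears O9 and the ester group, and N7 bears C1 and its methyl group.

In this class two molecules meet at the saddle point; level, geometries and harmonic frequencies: B3LYP-D3(BJ)/def2-SVP; ideal gases, 298.15 K, 1 atm each; barriers count from the separated molecules. Added here are the changes in zero-point energy and thermal enthalpy and the entropy term, which is minus the temperature times the change in entropy. The barrier goes from 5.9 kcal/mol in electronic energy to 19.6 kcal/mol in free energy: by +13.7 kcal/mol. The entropy term alone comes to +13.2 kcal/mol: at the saddle point two molecules move as one unit, and free motion has turned into vibration. Over 39 counted reactions of the class: a median of +13.7 kcal/mol, +12.8 kcal/mol to +14.8 kcal/mol for four in five; here it lies inside that range. A margin of 1.1 kcal/mol around the electronic barrier plus 13.7 kcal/mol took in at least four in five of these reactions: keep it for a further reaction. For this reaction the sum is 19.6 kcal/mol, the computed barrier 19.6 kcal/mol: a gap of 0.0 kcal/mol, inside the margin.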